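In `CCOC(=O)[C:9]1=[CH:1][CH2:3][S:4](=O)(=O)[CH2:2][CH:8]=[CH:5]1>>CCOC(=O)/[C:9]([CH:1]=[CH2:3])=[CH:5]/[CH:8]=[CH2:2].O=[S:4]=O`, two bonds have to break, C3-S4 and C2-S4. No bond forms between atoms that were apart. S4 leaves with both of its oxygen atoms. The reactant is a seven-membered ring with one ester group. That group stands on C9. Along the carbon chain the drawn bonds trade places: C3-C1 rises to a double bond, as do C9-C5 and C8-C2; C1-C9 drops to a single bond, as does C5-C8. The step drawn here, read from left to right, is a cheletropic loss of sulfur dioxide from a 2,7-dihydrothiepine 1,1-dioxide to a hexa-1,3,5-triene whose middle double bond is cis along the chain.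

How high is the climb to the saddle point of this step? Is there one number for it or several, and how far apart do they lie? Which kind of energy is quoted, and from which zero is it counted?

As a convention, unless something else is named, an energy here is an electronic energy at ωB97M-V/def2-TZVP on geometries from B3LYP-D3(BJ)/def2-SVP in the gas phase, and a barrier is counted from the reactant at its lowest located minimum. Bare electronic energy is the starting kind, and for it the step has a 37.5 kcal/mol barrier in electronic energy above the reactant at its lowest located minimum at ωB97M-V/def2-TZVP//B3LYP-D3(BJ)/def2-SVP in the gas phase. The next term to bring in is zero-point energy. Zero-point energy is the vibrational energy that a molecule retains even in its vibrational ground state. The step then has a 34.6 kcal/mol barrier in electronic energy with zero-point energy above the reactant at its lowest located minimum at ωB97M-V/def2-TZVP//B3LYP-D3(BJ)/def2-SVP in the gas phase. Going from electronic energy to electronic energy with zero-point energy at B3LYP-D3(BJ)/def2-SVP in the gas phase lowers the barrier, counted from the reactant at its lowest located minimum, by 2.9 kcal/mol. Enthalpy is the next kind, and there the step has a 35.3 kcal/mol barrier in enthalpy above the reactant at its lowest located minimum at ωB97M-V/def2-TZVP//B3LYP-D3(BJ)/def2-SVP in the gas phase. Free energy comes next: the step has a 32.9 kcal/mol barrier in free energy (harmonic, 1 atm) above the reactant at its lowest located minimum at ωB97M-V/def2-TZVP//B3LYP-D3(BJ)/def2-SVP in the gas phase. Going from electronic energy to free energy (harmonic, 1 atm) at B3LYP-D3(BJ)/def2-SVP in the gas phase lowers the barrier, counted from the reactant at its lowest located minimum, by 4.6 kcal/mol. How much hangs on the low modes? Their treatment after Grimme gives a 33.4 kcal/mol barrier in free energy (low modes after Grimme, 1 atm) above the reactant at its lowest located minimum at ωB97M-V/def2-TZVP//B3LYP-D3(BJ)/def2-SVP in the gas phase. What does the standard state do? Moving to the other standard state gives a 32.9 kcal/mol barrier in free energy (harmonic, 1 M) above the reactant at its lowest located minimum at ωB97M-V/def2-TZVP//B3LYP-D3(BJ)/def2-SVP in the gas phase, and with the Grimme treatment of the low modes the step has a 33.4 kcal/mol barrier in free energy (low modes after Grimme, 1 M) above the reactant at its lowest located minimum at ωB97M-V/def2-TZVP//B3LYP-D3(BJ)/def2-SVP in the gas phase.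

From where is all of this counted? Every barrier so far starts from the zero named above. The minimum at the reactant end of the path is a starting point of its own. From there the step has a 37.3 kcal/mol barrier in electronic energy above the minimum at the reactant end of the path at ωB97M-V/def2-TZVP//B3LYP-D3(BJ)/def2-SVP in the gas phase.

Where does the step lead? The step has a reaction energy of 22.7 kcal/mol in electronic energy between the minima at the two ends of the path at ωB97M-V/def2-TZVP//B3LYP-D3(BJ)/def2-SVP in the gas phase. The calculation also holds a reaction energy of 12.5 kcal/mol in electronic energy between the minima at the two ends of the path at B3LYP-D3(BJ)/def2-SVP in the gas phase.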